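In the reactant, `C[C:5](=O)[O:2]/[CH:6]=[CH:9]\[CH:7]=[N:3]\C1CCC1`, an acetyl group is attached to O2: its carbonyl carbon C5 bears a methyl group and a carbonyl oxygen and is bonded to O2, and O2 is bonded in turn to the vinylic carbon C6. The other reacting atom, N3, is an imine nitrogen, doubly bonded to C7 and carrying a cyclobutyl group. The product is `C[C:5](=O)[N:3](C1CCC1)/[CH:7]=[CH:9]\[CH:6]=[O:2]`. The step drawn here, read from left to right, is a 1,5-shift of an acyl group from oxygen to nitrogen. The reactant is an enol acetate and an imine in one molecule, with C6, C9 and C7 forming the three-carbon chain between O2 and N3, each of these carbons bearing one hydrogen. Its double bond between C6 and C9 is drawn with O2 and C7 on the same side. The product is an amide and an aldehyde in one molecule: N3 carries the acetyl group, the cyclobutyl group and C7, and O2 is the aldehyde oxygen on C6. On the product side N3-C5 is the new bond, and O2-C5 is gone. Along the chain, C6-O2 rises to a double bond and C7-C9 rises to a double bond, drawn with N3 and C6 on the same side, while N3-C7 drops to a single bond and C9-C6 drops to a single bond. By reaction energy is meant the difference between the reactant and the product, each at its lowest located minimum; all energies are electronic energies in the gas phase; one set of geometries, optimised at B3LYP-D3(BJ)/def2-SVP, serves both levels. For this step the calculation gives a reaction energy of -4.3 kcal/mol at B3LYP-D3(BJ)/def2-SVP and of -2.0 kcal/mol at B3LYP-D3(BJ)/def2-TZVP: a shift of +2.3 kcal/mol. In this class, with 156 steps counted, the shift has its median at +1.5 kcal/mol; +0.6 kcal/mol to +2.4 kcal/mol holds eight of ten; this step is among those counted and lies inside that span. For a further step of this class, the class's rule gives that step's reaction energy at B3LYP-D3(BJ)/def2-TZVP as the one at B3LYP-D3(BJ)/def2-SVP plus 1.5 kcal/mol; 0.9 kcal/mol is the margin (how far that span reaches from its median); such a margin covers the move from one level to the other and says nothing of the error left at the second. For this step the rule yields -4.3 kcal/mol plus 1.5 kcal/mol, that is -2.8 kcal/mol; at B3LYP-D3(BJ)/def2-TZVP the calculation gives -2.0 kcal/mol, 0.8 kcal/mol away, inside the margin.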